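I start at the reactant end, with every bond still as drawn. The structure is `C[C@H:3]1[CH-:1][C:9](=[CH2:2])[N@H+:8]1O`. I read it atom by atom. There is a ring of four atoms: C3, C1, C9 and N8. C3 carries a methyl group and a hydrogen. C1 carries one hydrogen and a formal negative charge. C9 holds a methylene group, C2, outside the ring, drawn as a double bond. N8 carries a hydrogen, a hydroxyl group and a formal positive charge. So the plus and the minus sit across the ring from each other, with C3 on one side and C9 on the other.

Now the product, `C/[CH:3]=[CH:1]/[C:9](=[CH2:2])[NH:8]O`. The ring is gone. The formal charges are gone. I compare the two drawings bond by bond. N8-C3 breaks. That opens the ring into a chain. C1-C3 rises to a double bond. C9 keeps N8, and N8 keeps its hydrogen and its hydroxyl group. The methylene group on C9 is drawn the same on both sides, and I leave it alone. The whole reaction is `C[C@H:3]1[CH-:1][C:9](=[CH2:2])[N@H+:8]1O>>C/[CH:3]=[CH:1]/[C:9](=[CH2:2])[NH:8]O`.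

I write down my questions. How long is N8-C3 where the bond changes start, and what does the energy stand at there? Where on the path does the transition state lie? Do the bonds change in one go or in several stages? How high is the barrier? Where do the atoms stand at the product end?

I need conventions. On energies, the level is B3LYP-D3(BJ)/def2-SVP in the gas phase and the energies are given in electronic energy, unless something else is named; a barrier is counted from the minimum at the reactant end of the path. On bonds, by bond order is meant the Wiberg bond order in the IAO basis, by charge the IAO charge.

I look at the ring bond between nitrogen and the methyl-bearing carbon, right at the start of the stretch. The calculation gives this much: 2% into the stretch of the path in which the bonds change, the electronic energy at B3LYP-D3(BJ)/def2-SVP in the gas phase stands at 6.9 kcal/mol above the minimum at the reactant end of the path; N8-C3 is 1.62 Å long (bond order 0.82).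

Next I want the top of the path. According to the calculation, the transition state comes at 29% of the stretch of the path in which the bonds change. I look at the same ring bond at that place, where 29% into the stretch of the path in which the bonds change, the electronic energy at B3LYP-D3(BJ)/def2-SVP in the gas phase stands at 10.4 kcal/mol above the minimum at the reactant end of the path; N8-C3 is 1.85 Å long (bond order 0.59). Is that an early or a late position? Judged by how far the bond changes have come, the transition state is early.

Now the height. For the climb the calculation gives a barrier of 10.4 kcal/mol in electronic energy above the minimum at the reactant end of the path at B3LYP-D3(BJ)/def2-SVP in the gas phase. On the same geometries, the second method gives a barrier of 12.2 kcal/mol in electronic energy above the minimum at the reactant end of the path at ωB97M-V/def2-TZVP//B3LYP-D3(BJ)/def2-SVP in the gas phase.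

Past the top I ask how far along the ring bond reaches its midpoint. By the calculation, N8-C3 is half changed at 40% of the stretch of the path in which the bonds change.

Then the question of sequence among the changing bonds. The calculation finds that along the path the bonds change in one stage.

One place remains, the product end. I look once more at the distance between N8 and C3, now two ends of an open chain. By the calculation, 99% into the stretch of the path in which the bonds change, the electronic energy at B3LYP-D3(BJ)/def2-SVP in the gas phase stands at -18.3 kcal/mol above the minimum at the reactant end of the path; N8-C3 is 2.43 Å long (bond order 0.05).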